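In `CO[C@H:1]([CH:6]=[CH2:8])[O:9][C:5]#[N:4]`, C1 carries a methoxy group, one hydrogen, a vinyl group built from C6 and C8, and the oxygen O9. O9 bears the cyano group, in which C5 is joined to N4 by a triple bond. C1 is a stereocentre as drawn, and C8 is the methylene end of the vinyl group, with two hydrogens and no other substituent. On the right of the arrow stands `CO/[CH:1]=[CH:6]/[CH2:8][N:4]=[C:5]=[O:9]`.

The step drawn here, read from left to right, is a [3,3]-sigmatropic rearrangement of an allylic cyanate or thiocyanate to an isocyanate or isothiocyanate.

Which single bonds are lost and which are made? One bond breaks and one forms. O9-C1 breaks, which parts the oxygen of the cyanate group from the carbon that bears the methoxy group. N4-C8 forms, which joins the nitrogen of the cyano group to the methylene end. The three-carbon chain is then attached at C8 in place of C1, and the other unit is attached through N4 in place of O9.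

What happens to the remaining bonds among these atoms? In the chain, C6-C8 drops to a single bond and C1-C6 rises to a double bond. In the other unit, N4-C5 drops from a triple to a double bond and C5-O9 rises to a double bond.

Which atoms make up the saddle point's ring? The reacting atoms are C1, C6, C8, N4, C5 and O9, and at the saddle point they form a ring of six atoms.

What is new in the product? An isocyanate group stands on C8, and the new double bond at C1, which bears the methoxy group, is drawn E. C1 is no longer a stereocentre.

The geometries come from B3LYP-D3(BJ)/def2-SVP; the barriers, electronic energies in the gas phase, count from the reactant at its lowest located minimum. Between B3LYP/def2-SVP and B3LYP-D3(BJ)/def2-SVP this step's barrier moves by -1.4 kcal/mol: from 8.9 kcal/mol to 7.5 kcal/mol. Of its class 165 steps are computed alike: for them that move has a median of -1.8 kcal/mol, and eight of ten lie between -2.7 kcal/mol and -0.8 kcal/mol: this step lies inside that span. Add the class's median to a barrier at B3LYP/def2-SVP: in eight of ten or more of these steps the sum lay within 1.0 kcal/mol of the barrier at B3LYP-D3(BJ)/def2-SVP; on a next step of the class allow for as much. This step's own sum, 7.1 kcal/mol, misses its barrier at B3LYP-D3(BJ)/def2-SVP by 0.4 kcal/mol: within the allowance; taken as it is, the barrier at B3LYP/def2-SVP misses that at B3LYP-D3(BJ)/def2-SVP by 1.4 kcal/mol; this step is one of the 165 steps counted.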